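The case is the step `O=C([c:8]1[cH:2]c2OC(C)(Cc2[c:11]([O:4][C:6]([CH:1]=[CH2:5])(C)C)[cH:3]1)C)O>>C([C:8]1[C@H:3]([C:11](=[O:4])C2CC(C)(C)OC=2[CH:2]=1)[CH2:5][CH:1]=[C:6](C)C)(=O)O`. The forecaster thought at once of the pair of methyl groups on C6. It reasoned that this tertiary allylic carbon would bind oxygen weakly. It expected positive charge on the allyl fragment to be well stabilized. The new double bond between C1 and C6 should be trisubstituted, and that should help the driving force. The forecaster argued that bond breaking should therefore run ahead of bond making. It pictured a transition state more dissociative in character than that of a plain allyl aryl ether. The forecaster reasoned that the other ortho position would be blocked by the fused ring, and that C3 should be the only site available. It judged that the ring oxygen and the acid on C8 should change little, though the acid might make C3 a little less nucleophilic.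

On the height of the barrier, two arguments were weighed. The forecaster reasoned that the step should run uphill, since the ring would give up its benzene character. That loss should put the transition state late in energy. The forecaster concluded that the methyl groups should still bring the barrier below that of the plain ether. For the geometry, it expected C6-O4 to be strongly stretched at the saddle point. It expected the forming C5-C3 bond to be the longer of the two.

Read left to right, the step is the Claisen rearrangement of an allyl aryl ether.

As drawn, O4 joins C11 of the ring to C6, and C6 bears two methyl groups and a vinyl group made of C1 and C5. C3 carries one hydrogen and stands between C11 and C8, and C8 bears the carboxylic acid. Across the arrow C6-O4 breaks and C5-C3 forms, while C1-C6 rises to a double bond and C5-C1 becomes single. In the product C3 carries its hydrogen and the new chain, and C11 is a carbonyl carbon.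

A neural network potential named OrbMol v2 gave the energies and geometries. The zero is the minimum on the reactant side, with gas-phase electronic energy.

The step as drawn carries a reaction energy of 4.3 kcal/mol from one end of the path to the other. The climb comes out as a 32.0 kcal/mol barrier; the blind forecast of 31.0 kcal/mol for the barrier proved 1.0 kcal/mol too low. The path was followed from one starting conformer.

Now the carbon-oxygen bond that breaks. The optimised structures have a C6-O4 distance of 1.46 Å at the start of the path and C6-O4 at 2.14 Å at the saddle. The forecast of 2.35 Å for C6-O4 lay 0.21 Å too long.

GFN2-xTB supplied the Wiberg bond orders. The same bond carries a bond order of 0.26 for C6-O4 at the saddle. Around C3 and its ring neighbours the computation finds a bond order of 1.18 for C11-C3, a bond order of 1.25 for C3-C8 and a bond order of 1.48 for C8-C2. The oxygen has a bond order of 1.43 for O4-C11. The three carbons of the allyl fragment show a bond order of 1.40 for C1-C6 and a bond order of 1.49 for C5-C1.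

There remains the new carbon-carbon bond, which stands in the product as C5-C3 at 1.57 Å at the path's end. The computed saddle point has a bond order of 0.32 for C5-C3 at the saddle point and C5-C3 at 2.19 Å at the transition state. The guess of 2.45 Å for C5-C3 turned out 0.26 Å too long. The potential stands in for ωB97M-V in def2-TZVPD. The energy of the saddle point was lowered by three tenths of a kcal/mol, a shift fitted to DFT on similar steps.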